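`O=[C:4]=[CH2:5].CC([Si](C)(C)C)=[C:7]=[O:1]`

Two new bonds have to be made, C5-C7 and C4-O1; in the same step C5-C4 drops to a single bond and C7-O1 drops to a single bond. These four labelled atoms belong to two molecules. One is the parent ketene, `C=C=O`, labelled `O=[C:4]=[CH2:5]`. Its central carbon is C4, double-bonded to an unlabelled oxygen and to C5, and C5 is a methylene end that carries two hydrogens and no other substituent. The second molecule, `CC(=C=O)[Si](C)(C)C`, labelled `CC([Si](C)(C)C)=[C:7]=[O:1]`, is also a ketene. Its central carbon is C7 and its oxygen is O1. C7 itself bears no substituent, but the unlabelled carbon double-bonded to it carries two groups, a methyl group and a trimethylsilyl group, whose silicon holds three methyl groups of its own.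

The reaction is an addition: every atom of both reactants is present in the product, `C/C(=C1\CC(=O)O1)[Si](C)(C)C`, labelled `C/C([Si](C)(C)C)=[C:7]1\[CH2:5][C:4](=O)[O:1]1`. The product contains a four-membered ring. Going round that ring, one meets C7, C5, C4 and O1, and O1 then leads back to C7. C4 retains its unlabelled oxygen as a carbonyl group outside the ring, so C4 and O1 form an ester linkage within the ring. C5 remains a methylene group, now standing between C7 and C4. C7 retains its double bond to the unlabelled carbon, and this bond now lies outside the ring. The methyl and trimethylsilyl groups stay on that unlabelled carbon, so neither is attached to a ring atom. As drawn, the methyl group stands on the same side of this double bond as C5, and the trimethylsilyl group on the same side as O1.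

For this reaction's class there is a card, counted over 30 reactions that we computed ourselves; as drawn, each is a [2+2] cycloaddition of two ketenes to a 4-alkylidene beta-lactone (the diketene type), and each has a path that joins its two ends; all of them pair ketene or a monosubstituted ketene with a disubstituted ketene, and have 11 to 14 non-hydrogen atoms in all. The level is ωB97M-V/def2-TZVP//B3LYP-D3(BJ)/def2-SVP in the gas phase, the energies are electronic, and a barrier counts from the separated molecules. On the card the middle eight tenths of the barriers run from 10.9 kcal/mol to 21.1 kcal/mol, around a median of 16.6 kcal/mol. With each member left out in turn, the median of the others misses its barrier by 3.7 kcal/mol on the mean and comes within two kcal/mol for 33% of them. For this reaction the estimate, the median of the other members, is 16.6 kcal/mol. The calculation gives a barrier of 26.9 kcal/mol. Among the card's barriers this one lies over the upper end of the span that holds eight of ten. The estimate missed by 10.3 kcal/mol, too low; that is larger than the card's mean error of 3.7 kcal/mol. At the saddle point, for C5-C7 eight of ten of the card's reactions have 1.65 Å to 2.11 Å, the card estimates 1.91 Å, and the calculation gives 1.74 Å; for C4-O1 eight of ten of the card's reactions have 2.09 Å to 2.48 Å, the card estimates 2.41 Å, and the calculation gives 2.33 Å. Judged by how far the bond changes have come, the transition state is early.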